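Drawn as `[H]/N=[C:1](/N)[O:5]/[C:8](N)=[CH:6]\N>>[H]/N=[C:1](/N)[C@@H:6](N)[C:8](N)=[O:5]`, the step has an amino group on each of the carbons C1, C8 and C6.

The class of this step gathers steps that start from one molecule, drawn from a public data set and recomputed alike, in each of which, as here, a carbon-carbon bond forms, a carbon-oxygen bond breaks, a carbon-oxygen single bond becomes a double bond and a carbon-carbon double bond becomes a single bond. For the class it counts which bonds change and which of them share an atom, nothing else in the molecule; no member has more than 10 non-hydrogen atoms.

What is the starting molecule? It is one open chain in which O5 links C1 to C8. Beside its amino group, C1 carries a doubly bonded nitrogen with its hydrogen, and O5. C8 is doubly bonded to C6, and C6 also bears one hydrogen. C1 and C6 are joined through O5 and C8 alone.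

Which bonds change? C1-C6 forms. C1-O5 breaks. C8-O5 rises to a double bond. C8-C6 drops to a single bond.

Where do these four bonds meet? At the saddle point the reacting atoms C1, O5, C8 and C6 form a ring of four atoms.

What is new in the product? C1, with its two nitrogens, is an amidine carbon whose third partner is now C6. C8, with O5 and its amino group, is an amide carbon. C6 is a stereocentre bearing its hydrogen, its amino group, C1 and C8.

Electronic energies in the gas phase, barriers from the minimum at the reactant end of the path; both levels on geometries from B3LYP-D3(BJ)/def2-SVP.

-1.0 kcal/mol: by so much this step's barrier moves from M06-2X/def2-TZVP, 55.5 kcal/mol, to ωB97M-V/def2-TZVP, 54.5 kcal/mol. The class's own record, 82 steps computed alike: a median move of -3.0 kcal/mol, eight of ten from -3.8 kcal/mol to -1.1 kcal/mol: this step lies over the upper end of that span. For a next step of this class computed alike, add the class's median to its barrier at M06-2X/def2-TZVP and allow 1.9 kcal/mol either way for the barrier at ωB97M-V/def2-TZVP: eight of ten or more of the counted steps lay inside. If nothing is added, this step's barrier at M06-2X/def2-TZVP is 1.0 kcal/mol off the one at ωB97M-V/def2-TZVP; with the median added the sum reads 52.5 kcal/mol and misses by 2.0 kcal/mol: outside the allowance; on this step the median added makes the miss larger, not smaller. This step belongs to the 82 steps counted.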